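Methyl member: `C[c:7]1[n:11][n:3][cH:1][n:9][n:10]1.C[CH:5]=[CH2:2]>>C[C@:7]12[N:11]=[N:3][C@H:1]([N:9]=[N:10]1)[CH2:2][C@@H:5]2C`

Cyanomethyl member: `C[c:7]1[n:11][n:3][cH:1][n:9][n:10]1.N#CC[CH:5]=[CH2:2]>>C[C@:7]12[N:11]=[N:3][C@H:1]([N:9]=[N:10]1)[CH2:2][C@@H:5]2CC#N`

The two reactions drawn here belong to one class: read from left to right, each is a Diels-Alder reaction of an azine with an alkene or allene.

One thing differs between the two drawings: the group on C5 of the alkene is a methyl group in the methyl member and a cyanomethyl group in the cyanomethyl member, whose cyano group is attached through a methylene carbon. The azine is one and the same molecule in both, a tetrazine: a six-membered ring of four nitrogens and two carbons. Going round it, the atoms run C7, N11, N3, C1, N9, N10, with a methyl group on C7 and a hydrogen on C1. The alkene is propene in the methyl member and allyl cyanide in the cyanomethyl member. C2 is its unsubstituted methylene end in both.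

Two bonds form in each reaction: C7-C5 and C1-C2. The changed group therefore sits directly on an atom that takes a new bond. C5-C2 drops to a single bond. In the ring, C7-N10, C7-N11, N9-C1 and N3-C1 drop to single bonds, while N10-N9 and N11-N3 rise to double bonds. Each product is a bicycle with C7 and C1 as bridgeheads, joined by three bridges: N11-N3, N10-N9 and C5-C2.

Which barrier is the lower is said only for gaps over 1.0 kcal/mol; either member's barrier starts from the separated molecules; one set of geometries, from the gas phase, serves both media; the barriers are given in electronic energy, all of them at B3LYP-D3(BJ)/def2-SVP.

The barriers in the gas phase are 9.7 kcal/mol for the methyl member and 11.4 kcal/mol for the cyanomethyl member: the two lie 1.7 kcal/mol apart, and the methyl member has the lower barrier.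

In a conductor-like polarizable continuum model of acetonitrile one finds a barrier of 8.6 kcal/mol for the methyl member and of 10.7 kcal/mol for the cyanomethyl member; between the two lies a gap of 2.1 kcal/mol, the methyl member being the lower.

With the change of medium the methyl member's barrier moves by -1.1 kcal/mol and the cyanomethyl member's by -0.7 kcal/mol: the gap (the cyanomethyl member's barrier less the methyl member's) goes from +1.7 kcal/mol to +2.1 kcal/mol and so moves by 0.4 kcal/mol.

Among 406 counted pairs that 314 reactions of the class form, the median size of a barrier's move is 1.1 kcal/mol, that of a gap's move 0.7 kcal/mol; 1.4 kcal/mol or less is the move of eight gaps in ten; where the gap is called in the gas phase, in 254 pairs, the order holds in the conductor-like model of acetonitrile in 192, turns in 5 and is too close to call in 57; this pair is one of those counted.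

Turning to a further pair of the class, the gap in the conductor-like model of acetonitrile is estimated as the gap in the gas phase, plus or minus 1.4 kcal/mol in eight cases of ten; against a gap's 0.7 kcal/mol, a barrier's own median move is 1.1 kcal/mol: more, but not twice as much; these numbers are on the change of medium alone, not on how true the continuum model is.

Here the gap moves by 0.4 kcal/mol, which is within the allowance of 1.4 kcal/mol; the pair's order holds: the methyl member has the lower barrier in the gas phase and in the conductor-like model of acetonitrile.

How often such an estimate holds was counted on some computed cases of the class; for further cases it may hold less often.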